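Notes on this one, starting from the drawings. In `C[C:1](Cl)=[C:3]=O`, C1 carries a methyl group and a chlorine, and it is double-bonded to C3, the carbon that holds the oxygen. In `O=[C:2]=[CH:7]Br`, C7 carries a bromine and a hydrogen, and it is double-bonded to C2, the carbon that holds the other oxygen. Each molecule therefore brings one substituted carbon and one carbonyl carbon. In the drawn product `C[C@:1]1(Cl)[C:3](=O)[C@H:7](Br)[C:2]1=O`, C1-C2 forms and C3-C7 forms, while C1-C3 drops to a single bond and C7-C2 drops to a single bond. The four ring atoms are C1, C3, C7 and C2: chlorine and methyl stay on C1, bromine stays on C7, and C3 and C2 are the ring carbonyls.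

As drawn, from left to right, this step is a [2+2] cycloaddition of two ketenes to a cyclobutane-1,3-dione.

The saddle point and the minima on both sides were optimised at B3LYP-D3(BJ)/def2-SVP, and every other level here is a single point on those geometries. How high is the barrier at the geometry's own level? What do the other levels give for it? How far does each stand from that starting number? And what does the reaction energy come to at each level?

For the record of these notes, energies are given in electronic energy at B3LYP-D3(BJ)/def2-SVP in the gas phase, unless something else is named, and a barrier is counted from the separated molecules. The starting point for this saddle point is a barrier in electronic energy above the separated molecules at B3LYP-D3(BJ)/def2-SVP in the gas phase that comes to 8.9 kcal/mol. Swapping the basis set alone, the calculation has a barrier in electronic energy above the separated molecules at B3LYP-D3(BJ)/6-31G(d)//B3LYP-D3(BJ)/def2-SVP in the gas phase that comes to 8.4 kcal/mol. The third basis set brings a barrier in electronic energy above the separated molecules at B3LYP-D3(BJ)/def2-TZVP//B3LYP-D3(BJ)/def2-SVP in the gas phase that comes to 12.0 kcal/mol. Moving to the second functional, this saddle point has a barrier in electronic energy above the separated molecules at PBE0-D3(BJ)/def2-SVP//B3LYP-D3(BJ)/def2-SVP in the gas phase that comes to 6.9 kcal/mol. With that functional on the third basis set, the same geometries yield a barrier in electronic energy above the separated molecules at PBE0-D3(BJ)/def2-TZVP//B3LYP-D3(BJ)/def2-SVP in the gas phase that comes to 9.2 kcal/mol.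

Now the two ketenes against the four-membered ring. The optimised minima have a reaction energy of -35.5 kcal/mol in electronic energy between the separate, relaxed molecules of the two sides at B3LYP-D3(BJ)/def2-SVP in the gas phase. The basis set swap gives a reaction energy of -37.3 kcal/mol in electronic energy between the separate, relaxed molecules of the two sides at B3LYP-D3(BJ)/6-31G(d)//B3LYP-D3(BJ)/def2-SVP in the gas phase. The third basis set brings a reaction energy of -29.0 kcal/mol in electronic energy between the separate, relaxed molecules of the two sides at B3LYP-D3(BJ)/def2-TZVP//B3LYP-D3(BJ)/def2-SVP in the gas phase. The second functional has a reaction energy of -42.7 kcal/mol in electronic energy between the separate, relaxed molecules of the two sides at PBE0-D3(BJ)/def2-SVP//B3LYP-D3(BJ)/def2-SVP in the gas phase. On the third basis set, that functional yields a reaction energy of -37.0 kcal/mol in electronic energy between the separate, relaxed molecules of the two sides at PBE0-D3(BJ)/def2-TZVP//B3LYP-D3(BJ)/def2-SVP in the gas phase.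

Back to the barrier, level by level, in the same order. For the basis set swap, in electronic energy in the gas phase, the change from B3LYP-D3(BJ)/def2-SVP to B3LYP-D3(BJ)/6-31G(d)//B3LYP-D3(BJ)/def2-SVP moves the barrier, counted from the separated molecules, by 0.6 kcal/mol, which counts as about the same. For the third basis set, in electronic energy in the gas phase, the change from B3LYP-D3(BJ)/def2-SVP to B3LYP-D3(BJ)/def2-TZVP//B3LYP-D3(BJ)/def2-SVP raises the barrier, counted from the separated molecules, by 3.1 kcal/mol. For the second functional, in electronic energy in the gas phase, the change from B3LYP-D3(BJ)/def2-SVP to PBE0-D3(BJ)/def2-SVP//B3LYP-D3(BJ)/def2-SVP lowers the barrier, counted from the separated molecules, by 2.0 kcal/mol. Finally, for that functional on the third basis set, in electronic energy in the gas phase, the change from B3LYP-D3(BJ)/def2-SVP to PBE0-D3(BJ)/def2-TZVP//B3LYP-D3(BJ)/def2-SVP moves the barrier, counted from the separated molecules, by 0.2 kcal/mol, which counts as about the same.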